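`C[Si](C)(C)[c:9]1[cH:8][cH:6]oc(=O)[cH:5]1.Br[C:7]#[CH:4]>>C[Si](C)(C)[C:9]1=[CH:8][C@H:6]2OC(=O)[C@@H:5]1[C:7](Br)=[CH:4]2`

`C[Si](C)(C)[c:9]1[cH:8][cH:6]oc(=O)[cH:5]1.FC(F)[C:7]#[CH:4]>>C[Si](C)(C)[C:9]1=[CH:8][C@H:6]2OC(=O)[C@@H:5]1[C:7](C(F)F)=[CH:4]2`

Each of the two reactions drawn here, read from left to right, is a Diels-Alder reaction of a 2-pyrone with an alkyne.

The single change between the two structures is the group on C7 of the alkyne: the bromo member carries a bromine atom there, the difluoromethyl member a difluoromethyl group. The other partner is the same molecule in both reactions, a pyrone bearing a trimethylsilyl group. This pyrone is a six-membered ring of five carbons and one oxygen, with a carbonyl group on a carbon beside the ring oxygen. Going round the ring from that carbonyl carbon, one meets C5, C9, C8 and C6, and C6 closes back onto the ring oxygen. The trimethylsilyl group stands on C9. The alkyne has C7 and C4 as its two carbons, and C4 bears a hydrogen.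

In both members two bonds form, C5-C7 and C6-C4, and no bond breaks. Inside the pyrone, C9-C8 rises to a double bond, while C5-C9 and C8-C6 each drop to a single bond. C7-C4 goes from a triple bond to a double bond. The changed group sits directly on C7, an atom that gains a bond.

Each product is a bridged bicycle with C5 and C6 as bridgeheads. Three two-atom bridges join them: C9 and C8, C7 and C4, and the ring oxygen with the carbonyl carbon. The trimethylsilyl group stays on C9, and the bromine atom or the difluoromethyl group stays on C7.

Every barrier below is an electronic energy in the gas phase; which barrier is the lower is said only for gaps over 1.0 kcal/mol; no structure is optimised anew for either level: the geometries are those of B3LYP-D3(BJ)/def2-SVP; either member's barrier starts from the separated molecules.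

At M06-2X/def2-TZVP, the bromo member has a barrier of 23.1 kcal/mol and the difluoromethyl member one of 18.9 kcal/mol: the two lie 4.2 kcal/mol apart, and the difluoromethyl member has the lower barrier.

The bromo member's barrier stands at 22.2 kcal/mol and the difluoromethyl member's at 18.3 kcal/mol at ωB97M-V/def2-TZVP: the difluoromethyl member has the lower barrier, by 3.9 kcal/mol.

From M06-2X/def2-TZVP to ωB97M-V/def2-TZVP the bromo member's barrier moves by -0.9 kcal/mol and the difluoromethyl member's by -0.6 kcal/mol; with its sign, as the difluoromethyl member's barrier less the bromo member's, the gap reads -4.2 kcal/mol and then -3.9 kcal/mol: a move of 0.3 kcal/mol.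

Over 533 counted pairs, made of 315 reactions of this class, a barrier's move has a median size of 0.5 kcal/mol, a gap's move one of 0.3 kcal/mol, and eight of ten gaps move by no more than 0.6 kcal/mol; 319 of the pairs have a gap that is called at M06-2X/def2-TZVP: at ωB97M-V/def2-TZVP the order is kept in 273 of these, turned round in none and too close to call in 46; this pair is among those counted.

If a further pair of this class is in question, the estimate of the gap at ωB97M-V/def2-TZVP is the gap at M06-2X/def2-TZVP, to within 0.6 kcal/mol in eight cases of ten; a single barrier moves further, though by less than twice as much: 0.5 kcal/mol in the median against 0.3 kcal/mol; how true either level is lies outside these numbers.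

This pair's gap moves by 0.3 kcal/mol, within the allowance of 0.6 kcal/mol; the pair's order holds: the difluoromethyl member has the lower barrier at M06-2X/def2-TZVP and at ωB97M-V/def2-TZVP.

How often such an estimate holds was counted on some computed cases of the class; for further cases it may hold less often.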